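Start from the drawing, `C/[CH:6]=[C:3](C(F)(F)F)/[CH:8]=[CH:2]\[CH3:9]>>C[CH2:6]/[C:3](C(F)(F)F)=[CH:8]\[CH:2]=[CH2:9]`. On the left, C9 is the carbon of a methyl group at one end of the chain, and it is joined to C2. At the other end, C6 carries a methyl group of its own and is double-bonded to C3. The trifluoromethyl group stands on C3, right next to C6, and C8 links C3 to C2. So the atoms in play run C6, C3, C8, C2, C9, with H9 on C9 to begin with.

As drawn, from left to right, this step is a [1,5]-sigmatropic hydrogen shift.

The drawing tells us what has to change. The H9-C9 bond breaks and the H9-C6 bond forms. C9-C2 rises to a double bond, and so does C8-C3. C2-C8 drops to a single bond, and so does C3-C6. On the right, C9 is a methylene end, and C6 has become part of an ethyl group on C3.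

Two things stay open. How high is the barrier to moving H9 across, and how far does that number differ from one level to the next? And how does the product stand against the reactant?

The saddle point and the minima on both sides were optimised at B3LYP-D3(BJ)/def2-SVP, and each of the other levels is a single point on those geometries. What follows is electronic energy at B3LYP-D3(BJ)/def2-SVP in the gas phase, with each barrier counted from the reactant at its lowest located minimum, wherever nothing else is named.

The calculation gives this hydrogen transfer a barrier that comes to 33.0 kcal/mol above the reactant at its lowest located minimum, in electronic energy at B3LYP-D3(BJ)/def2-SVP in the gas phase. Now the single points, beginning with the other two functionals' names in turn. The first of them shows a barrier that comes to 35.7 kcal/mol above the reactant at its lowest located minimum, in electronic energy at B3LYP/6-31G(d)//B3LYP-D3(BJ)/def2-SVP in the gas phase. The second brings a barrier that comes to 36.9 kcal/mol above the reactant at its lowest located minimum, in electronic energy at M06-2X/6-311+G(d,p)//B3LYP-D3(BJ)/def2-SVP in the gas phase. The third has a barrier that comes to 31.6 kcal/mol above the reactant at its lowest located minimum, in electronic energy at PBE0-D3(BJ)/def2-SVP//B3LYP-D3(BJ)/def2-SVP in the gas phase. The last, which keeps that name and changes the basis set, has a barrier that comes to 32.7 kcal/mol above the reactant at its lowest located minimum, in electronic energy at PBE0-D3(BJ)/def2-TZVP//B3LYP-D3(BJ)/def2-SVP in the gas phase.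

Now the two ends of the path. For the step from the methyl-ended chain to the methylene-ended one, the calculation finds a -3.2 kcal/mol reaction energy between the reactant and the product, each at its lowest located minimum, in electronic energy at B3LYP-D3(BJ)/def2-SVP in the gas phase. The first two single points show a -3.0 kcal/mol reaction energy between the reactant and the product, each at its lowest located minimum, in electronic energy at B3LYP/6-31G(d)//B3LYP-D3(BJ)/def2-SVP in the gas phase and a -2.8 kcal/mol reaction energy between the reactant and the product, each at its lowest located minimum, in electronic energy at M06-2X/6-311+G(d,p)//B3LYP-D3(BJ)/def2-SVP in the gas phase. The remaining two show a -2.7 kcal/mol reaction energy between the reactant and the product, each at its lowest located minimum, in electronic energy at PBE0-D3(BJ)/def2-SVP//B3LYP-D3(BJ)/def2-SVP in the gas phase and a -2.8 kcal/mol reaction energy between the reactant and the product, each at its lowest located minimum, in electronic energy at PBE0-D3(BJ)/def2-TZVP//B3LYP-D3(BJ)/def2-SVP in the gas phase.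

What remains is the shift in the barrier for each single point, taken in the same order. For the first, set against B3LYP-D3(BJ)/def2-SVP, B3LYP/6-31G(d)//B3LYP-D3(BJ)/def2-SVP raises the barrier, counted from the reactant at its lowest located minimum, by 2.7 kcal/mol; both barriers are in electronic energy in the gas phase. For the second, set against B3LYP-D3(BJ)/def2-SVP, M06-2X/6-311+G(d,p)//B3LYP-D3(BJ)/def2-SVP raises the barrier, counted from the reactant at its lowest located minimum, by 3.9 kcal/mol; both barriers are in electronic energy in the gas phase. For the third, set against B3LYP-D3(BJ)/def2-SVP, PBE0-D3(BJ)/def2-SVP//B3LYP-D3(BJ)/def2-SVP lowers the barrier, counted from the reactant at its lowest located minimum, by 1.4 kcal/mol; both barriers are in electronic energy in the gas phase. For the last, set against B3LYP-D3(BJ)/def2-SVP, PBE0-D3(BJ)/def2-TZVP//B3LYP-D3(BJ)/def2-SVP moves the barrier, counted from the reactant at its lowest located minimum, by 0.3 kcal/mol: the two values count as about the same; both barriers are in electronic energy in the gas phase.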